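Bonds in play, read off `C[Si](C)(C)[C@H:1]1[C:5](=O)[CH:7]=[C:4]1C1OCCO1>>C[Si](C)(C)/[CH:1]=[C:4](/C1OCCO1)[CH:7]=[C:5]=O`: C5-C1 is the one that breaks, and C5-C7, C4-C1 and C7-C4 are the ones that change order. As drawn, from left to right, this step is an electrocyclic ring opening of a cyclobutenone to a vinylketene.

The reactant has a four-membered all-carbon ring that carries a ketone and two substituents. Going round it: C1 is joined to C5 and to C4, C5 is joined to C7, and C7 is joined to C4 by the ring's double bond. C1 is the saturated ring carbon and the one stereocentre of the molecule; it bears a trimethylsilyl group and one hydrogen. C5 is the carbonyl carbon, with its oxygen outside the ring and no other substituent. C7 is an alkene carbon with one hydrogen. C4, the other alkene carbon, has no hydrogen and bears a five-membered dioxolane ring, attached through the acetal carbon between the two ring oxygens. The silyl group and the dioxolane ring thus stand on neighbouring ring atoms, C1 and C4, and the bonds inside them stay as drawn.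

C5-C1 is lost, and the ring opens to a chain. C5-C7 rises to a double bond, C4-C1 rises to a double bond, and C7-C4 drops to a single bond. New in the product are a ketene unit, in which C5 bears its oxygen and C7 by double bonds, and an alkene between C1 and C4. C1 is no longer a stereocentre. As drawn, the new alkene has the silyl group on the same side as C7 and opposite the dioxolane ring.

Electronic energies in the gas phase, barriers from the reactant at its lowest located minimum; both levels on geometries from B3LYP-D3(BJ)/def2-SVP. This step's barrier is 24.6 kcal/mol at M06-2X/def2-TZVP and 25.2 kcal/mol at ωB97M-V/def2-TZVP: it moves by +0.6 kcal/mol. For that change the class's median is +0.8 kcal/mol over 578 steps computed alike; eight of ten lie between +0.4 kcal/mol and +1.2 kcal/mol; this step lies inside that span. For a next step of this class computed alike: add the class's median to the barrier at M06-2X/def2-TZVP and allow for 0.4 kcal/mol: so near the sum came to the barrier at ωB97M-V/def2-TZVP in eight of ten or more of these steps. On this step itself 24.6 kcal/mol with the median added gives 25.4 kcal/mol, 0.2 kcal/mol from the 25.2 kcal/mol at ωB97M-V/def2-TZVP: within that allowance.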